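What the forecaster could see were two drawn molecules, the list of bonds that change, the level and the medium; what it could not see was any computed length, charge or energy. The structures themselves say a good deal. To fix the names, partner A is `[CH2:6]=[CH:7]/[CH:1]=[CH:8]/OC(C)=O`, which bears C1, C6, C7 and C8, and partner B is `CN1C(=O)[CH:4]=[CH:5]C1=O`, which bears C4 and C5. Partner A is an open chain of four carbon atoms, C8, C1, C7 and C6, drawn with double bonds at both ends, and an acetoxy group hangs on C8 through its oxygen atom. C6 is a plain methylene end. Partner B is a five-membered imide ring in which C4 and C5 share a double bond, each flanked by a carbonyl group, with a methyl group on the nitrogen atom. In the product `CC(=O)O[C@H:8]1[CH:1]=[CH:7][CH2:6][C@@H:4]2C(=O)N(C)C(=O)[C@H:5]12` the bond C6-C4 forms and the bond C8-C5 forms. C7-C1 rises to a double bond, while C6-C7, C1-C8 and C4-C5 drop to single bonds. The reacting atoms make up a ring of six atoms at the transition state, and the path treated is the exo one.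

From these drawings the forecaster reasoned that the oxygen on C8 would act as a donor toward the chain and would concentrate the frontier orbital at C6. It thought that the imide would be a strong acceptor, so that the pairing should be polarized. The forecaster argued that an unsymmetrical chain meeting a symmetric ring should give unequal forming bonds, with C6-C4 expected to be the shorter and C8-C5 the longer. For the barrier, the forecaster assumed that the electronic part would be small for so reactive a pair. It reasoned that bringing two separate molecules into one would add an entropic cost in free energy, and that the exo path should add a small amount on top. The forecaster judged that both forming bonds would still be long compared with finished single bonds, and it concluded that the transition state would be early.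

The geometry comes first. For the methylene carbon of the chain, the optimised saddle point has a C6-C4 distance of 2.20 Å at the transition state. On that contact, the forecast of 2.12 Å for C6-C4 came out 0.08 Å too short, which counts as a hit. For the carbon that bears the acetoxy group, the same structure shows a C8-C5 distance of 2.37 Å. The forecast of 2.42 Å for C8-C5 came out 0.05 Å too long, which counts as a hit. For reference, the finished ring has a C6-C4 distance of 1.55 Å at the product end of the path and a C8-C5 distance of 1.54 Å.

How far the bonding has come is a question for bond orders, and a convention is needed: the charges are IAO charges and the bond orders are of Wiberg's kind, in the IAO basis, at B3LYP-D3(BJ)/def2-SVP. Read in these terms, C6-C4 has made 37% of its change in bond order at the transition state, and C8-C5 has made 28% of its change in bond order. For the pair, the two forming bonds have made 33% of their change in bond order on average. As to where the saddle point lies, the blind forecast that the transition state would be early holds: the transition state is early. The flow of charge between the two molecules is also available: partner A has given up 0.17 e of charge at the transition state.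

The energies remain, and again a convention precedes them: unless something else is named, an energy here is a free energy (harmonic, 1 atm) at ωB97M-V/def2-TZVP on geometries from B3LYP-D3(BJ)/def2-SVP in the gas phase, and a barrier is counted from the separated molecules. The cycloaddition is found to have a reaction energy in free energy (harmonic, 1 atm) between the separate, relaxed molecules of the two sides at ωB97M-V/def2-TZVP//B3LYP-D3(BJ)/def2-SVP in the gas phase that comes to -29.0 kcal/mol. On the geometry level alone, the saddle point stands at a barrier of 4.7 kcal/mol in electronic energy above the separated molecules at B3LYP-D3(BJ)/def2-SVP in the gas phase. Splitting that quantity between the fragments, the analysis finds that the electronic distortion energy of partner A at B3LYP-D3(BJ)/def2-SVP in the gas phase, 18.9 kcal/mol, is larger than that of partner B, 9.0 kcal/mol. Set against these two costs is an electronic interaction energy of -23.3 kcal/mol between the two distorted partners at the transition state at B3LYP-D3(BJ)/def2-SVP in the gas phase. The quantity that was asked for is the last one, and the calculation arrives at a barrier of 28.6 kcal/mol in free energy (harmonic, 1 atm) above the separated molecules at ωB97M-V/def2-TZVP//B3LYP-D3(BJ)/def2-SVP in the gas phase. Regarding this height, the blind forecast of 24.0 kcal/mol for the barrier in free energy (harmonic, 1 atm) above the separated molecules at ωB97M-V/def2-TZVP//B3LYP-D3(BJ)/def2-SVP in the gas phase came out 4.6 kcal/mol too low.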